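Bonds first, for `C[Si](C)(C)O[C@@H:4]1[CH:6]=[C:7](C(F)(F)F)[O:8]1>>C[Si](C)(C)O/[CH:4]=[CH:6]/[C:7](C(F)(F)F)=[O:8]`: O8-C4 has to break, and no bond has to be made between atoms that were apart. The remaining changes happen among atoms that stay joined: C6-C4 rises to a double bond, C7-C6 drops to a single bond, and O8-C7 rises to a double bond.

As drawn, from left to right, this step is a four-electron ring opening of a 2H-oxete.

The reactant as drawn has a four-membered ring with one oxygen in it. C4 carries the trimethylsilyloxy group and C7 the trifluoromethyl group. In the open product the chain runs from the silyloxy oxygen through C4 and C6 to C7, with O8 as the carbonyl oxygen on C7, which keeps the trifluoromethyl group. C4 is drawn as a stereocentre in the reactant and as an alkene carbon in the product.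

The saddle point and the minima on both sides were optimised at B3LYP-D3(BJ)/def2-SVP. Every other level here is a single point on those geometries. Questions to keep in view: how high is the barrier to this opening at the level of the geometry? What does each single point make of the same saddle point? And what reaction energy goes with each level?

Convention for everything below: unless something else is named, an energy here is an electronic energy at B3LYP-D3(BJ)/def2-SVP in the gas phase, and a barrier is counted from the reactant at its lowest located minimum.

The ring opening faces a barrier above the reactant at its lowest located minimum, in electronic energy at B3LYP-D3(BJ)/def2-SVP in the gas phase that comes to 8.5 kcal/mol. The first single point on these geometries yields a barrier above the reactant at its lowest located minimum, in electronic energy at B3LYP-D3(BJ)/6-31G(d)//B3LYP-D3(BJ)/def2-SVP in the gas phase that comes to 8.8 kcal/mol. Next comes a barrier above the reactant at its lowest located minimum, in electronic energy at M06-2X/6-31G(d)//B3LYP-D3(BJ)/def2-SVP in the gas phase that comes to 15.0 kcal/mol. The same saddle point also carries a barrier above the reactant at its lowest located minimum, in electronic energy at M06-2X/6-311+G(d,p)//B3LYP-D3(BJ)/def2-SVP in the gas phase that comes to 12.5 kcal/mol. On the unchanged geometries there is then a barrier above the reactant at its lowest located minimum, in electronic energy at ωB97M-V/def2-TZVP//B3LYP-D3(BJ)/def2-SVP in the gas phase that comes to 11.2 kcal/mol. The final entry for the barrier is a barrier above the reactant at its lowest located minimum, in electronic energy at ωB97X-D/def2-TZVP//B3LYP-D3(BJ)/def2-SVP in the gas phase that comes to 10.8 kcal/mol.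

Now the reaction energies, same geometries, same order of levels. Opening the ring to `C[Si](C)(C)O/C=C/C(=O)C(F)(F)F` comes with a reaction energy of -30.0 kcal/mol between the reactant and the product, each at its lowest located minimum, in electronic energy at B3LYP-D3(BJ)/def2-SVP in the gas phase. The first single point has a reaction energy of -29.2 kcal/mol between the reactant and the product, each at its lowest located minimum, in electronic energy at B3LYP-D3(BJ)/6-31G(d)//B3LYP-D3(BJ)/def2-SVP in the gas phase. Next stands a reaction energy of -24.7 kcal/mol between the reactant and the product, each at its lowest located minimum, in electronic energy at M06-2X/6-31G(d)//B3LYP-D3(BJ)/def2-SVP in the gas phase. The same pair of structures also shows a reaction energy of -26.9 kcal/mol between the reactant and the product, each at its lowest located minimum, in electronic energy at M06-2X/6-311+G(d,p)//B3LYP-D3(BJ)/def2-SVP in the gas phase. After that comes a reaction energy of -25.6 kcal/mol between the reactant and the product, each at its lowest located minimum, in electronic energy at ωB97M-V/def2-TZVP//B3LYP-D3(BJ)/def2-SVP in the gas phase. The final entry here is a reaction energy of -27.3 kcal/mol between the reactant and the product, each at its lowest located minimum, in electronic energy at ωB97X-D/def2-TZVP//B3LYP-D3(BJ)/def2-SVP in the gas phase.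

Now the shifts of the barrier, each against the level of the geometry, in the same order as before. To begin, set against B3LYP-D3(BJ)/def2-SVP, B3LYP-D3(BJ)/6-31G(d)//B3LYP-D3(BJ)/def2-SVP moves the barrier, counted from the reactant at its lowest located minimum, by 0.3 kcal/mol, which counts as about the same, both in electronic energy in the gas phase. Next, set against B3LYP-D3(BJ)/def2-SVP, M06-2X/6-31G(d)//B3LYP-D3(BJ)/def2-SVP raises the barrier, counted from the reactant at its lowest located minimum, by 6.5 kcal/mol, both in electronic energy in the gas phase. For the following single point, set against B3LYP-D3(BJ)/def2-SVP, M06-2X/6-311+G(d,p)//B3LYP-D3(BJ)/def2-SVP raises the barrier, counted from the reactant at its lowest located minimum, by 4.0 kcal/mol, both in electronic energy in the gas phase. Then, set against B3LYP-D3(BJ)/def2-SVP, ωB97M-V/def2-TZVP//B3LYP-D3(BJ)/def2-SVP raises the barrier, counted from the reactant at its lowest located minimum, by 2.7 kcal/mol, both in electronic energy in the gas phase. Finally, set against B3LYP-D3(BJ)/def2-SVP, ωB97X-D/def2-TZVP//B3LYP-D3(BJ)/def2-SVP raises the barrier, counted from the reactant at its lowest located minimum, by 2.3 kcal/mol, both in electronic energy in the gas phase.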